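A: The reaction as drawn is `Fc1cccc(/[CH:7]=[CH:6]/[CH2:4][O:1][CH:3]=[CH2:8])c1>>Fc1cccc([C@H:7]([CH2:8][CH:3]=[O:1])[CH:6]=[CH2:4])c1`. On the left a meta-fluorophenyl group sits on C7, and C7 is joined by a double bond to C6. C6 is bonded to the methylene carbon C4, which carries the ether oxygen O1. On the far side of O1 stands a vinyl group: C3 is bound to the oxygen, and C8 is its methylene end.

B: Read along that chain. What does it look like between C7 and C8?

A: Six atoms in an open chain: C7, C6, C4, O1, C3 and C8. There is a double bond at each end and the oxygen in the middle of the run.

B: Does the fluorine stand on any of them?

A: It stands on the benzene ring, meta to the chain, on both sides of the arrow. The bonds of that ring stay as drawn.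

B: And the right-hand side? What is bonded to what there?

A: C7 now carries the aryl group, one hydrogen, a vinyl group made of C6 and C4, and the methylene carbon C8. C8 is bonded to C3, and C3 with O1 is an aldehyde group. C7 has four different groups, so it is a stereocentre, and one configuration is drawn.

B: So which bonds are new and which are lost?

A: C8-C7 forms and O1-C4 breaks. That is one bond made and one bond lost, between the two ends of the chain and at its oxygen.

B: And the remaining four?

A: C3-O1 rises to a double bond, and C4-C6 rises to a double bond. C8-C3 drops to a single bond, and C6-C7 drops to a single bond. All six changes belong to the same step, and at the transition state the six reacting atoms form a ring, in a chair.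

B: How high is that saddle point?

A: No structure was relaxed in a solvent: each number there rests on single points at the gas-phase geometries and is set against the gas phase; energies are electronic, at B3LYP-D3(BJ)/def2-SVP, the barrier counted from the minimum at the reactant end of the path; 0.5 kcal/mol or less counts as about the same. The calculation gives the step a barrier of 26.1 kcal/mol in the gas phase.

B: For acetonitrile, the conductor-like model lowers the barrier by 0.9 kcal/mol; SMD lowers it by 0.4 kcal/mol: the second counts as about the same as in the gas phase.

A: For toluene, the conductor-like model lowers the barrier by 0.5 kcal/mol; SMD lowers it by 0.2 kcal/mol: both count as about the same as in the gas phase.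

B: Acetonitrile and toluene leave the barrier 0.4 kcal/mol apart, which counts as about the same, both in the conductor-like model.

A: By charge is meant the IAO charge. The labelled atoms as drawn are O1, C3, C4, C6, C7 and C8, and at them C8-C7 forms, O1-C4 breaks, C3-O1 rises to a double bond, C4-C6 rises to a double bond, C8-C3 drops to a single bond and C6-C7 drops to a single bond. Signs aside, the labelled atoms bear 0.17 e more charge at the transition state than at the reactant end of the path.

B: Take the 2,962 steps computed alike whose labelled atoms bear over 0.10 e more charge, signs aside, at the transition state: in every 100 of them acetonitrile in the conductor-like model lowers the barrier in 71, leaves it about the same in 20 and raises it in 9; this step is among the 71 with the lower barrier; in SMD acetonitrile leaves this step's barrier about the same.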